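Which bonds have to be made and broken in `C[Se@@:6](=[O:5])[CH2:1][CH2:4]c1ccoc1>>C[Se:6][OH:5].c1cc([CH:4]=[CH2:1])co1`? H4-O5 forms, while H4-C4 and C1-Se6 break. The step drawn here, read from left to right, is a selenoxide syn elimination. What do you have on the left? One molecule, with Se6 at its head: this selenium atom carries a methyl group, O5 through a double bond, and C1, and it is drawn with a defined configuration. C1 is a methylene carbon joined to C4, another methylene carbon. C4 in turn is bonded to a five-membered ring of four carbons and one oxygen, and the ring carbon attached to C4 has no bond to the ring oxygen. And on the right? Two separate molecules. In the small one, Se6 carries the methyl group and O5, now through a single bond, and O5 ends as a hydroxy group. Where does that hydrogen come from? H4 passes from C4 to O5. The other molecule is the ring with a vinyl group on it. C4-C1 rises to a double bond; C4 keeps one hydrogen and its ring, and C1 is a terminal methylene carbon with no selenium on it. One set of geometries, optimised at B3LYP-D3(BJ)/def2-SVP, serves both levels; the energies are electronic, in the gas phase; each reaction energy is taken between the separate, relaxed molecules of the two sides. The reaction energy of this step is -6.3 kcal/mol at B3LYP/def2-SVP, 0.8 kcal/mol at B3LYP-D3(BJ)/def2-SVP: a shift of +7.1 kcal/mol; the two levels give the reaction energy opposite signs. In this class, with 99 steps counted, the same change of level shifts the reaction energy by +8.2 kcal/mol in the median, by +6.4 kcal/mol to +11.7 kcal/mol in eight of ten; this step is among those counted and lies inside that span. For a further step of this class, the class's rule gives its reaction energy at B3LYP-D3(BJ)/def2-SVP as the one at B3LYP/def2-SVP plus 8.2 kcal/mol, usually to within 3.5 kcal/mol, that span's farthest reach from its median; that margin is on the change of level alone. Worked on this step, -6.3 kcal/mol plus 8.2 kcal/mol makes 1.9 kcal/mol; the calculation at B3LYP-D3(BJ)/def2-SVP has 0.8 kcal/mol; the difference, 1.1 kcal/mol, is inside the margin.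

How often such an estimate holds was counted on some computed cases of the class; for further cases it may hold less often.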